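`[F:1][C:5][F:8].CC(C)(CC#N)[C:6]#[CH:7]>>CC(C)(CC#N)[C:6]1=[CH:7][C@@:5]1([F:1])[F:8]`

`[F:1][C:5][F:8].CC(C)(c1cccc(F)c1)[C:6]#[CH:7]>>CC(C)(c1cccc(F)c1)[C:6]1=[CH:7][C@@:5]1([F:1])[F:8]`

Read from left to right, both reactions drawn here are of one class: each is an addition of a singlet carbene to an alkyne (a cyclopropene forms).

One swap between the two drawings: the cyanomethyl member has a cyanomethyl group where the 3-fluorophenyl member has a 3-fluorophenyl group. Everything else is shared. The carbene is the same molecule in both, difluorocarbene: C5 with F1 and F8 on it, two-coordinate and uncharged. The other partner is a terminal alkyne, C6 triply bonded to C7, with C7 carrying the hydrogen. C6 carries a carbon with two methyl groups on it, and that carbon also holds the swapped group.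

Position, for later: the group is bonded to the carbon next to C6, and directly to neither C6 nor C7. The cyanomethyl group is a methylene carbon bearing a cyano group. The 3-fluorophenyl group is a benzene ring with a fluorine meta to the point of attachment.

Bonds, same for both reactions: two bonds form, C5-C7 and C5-C6, and no bond breaks as drawn. C6-C7 is drawn triple in the alkyne and double in the product.

Each product is a cyclopropene, a three-membered ring with one double bond. Its ring atoms are C5, C6 and C7: C5 holds F1 and F8, C7 keeps its hydrogen, and C6 holds the carbon with the two methyl groups and the swapped group.

The barriers are told in electronic energy, in the gas phase; a gap is called only where it is larger than 1.0 kcal/mol; the two barriers have one kind of zero: the separated molecules; both levels are asked on one set of geometries, optimised at B3LYP-D3(BJ)/def2-SVP.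

At B3LYP/def2-SVP the barrier is 8.7 kcal/mol for the cyanomethyl member and 10.1 kcal/mol for the 3-fluorophenyl member; the cyanomethyl member's is the lower by 1.4 kcal/mol.

At B3LYP-D3(BJ)/def2-SVP one finds a barrier of 4.4 kcal/mol for the cyanomethyl member and of 5.7 kcal/mol for the 3-fluorophenyl member: the cyanomethyl member has the lower one, by 1.3 kcal/mol.

With the change of level the cyanomethyl member's barrier moves by -4.3 kcal/mol and the 3-fluorophenyl member's by -4.4 kcal/mol; with its sign, as the 3-fluorophenyl member's barrier less the cyanomethyl member's, the gap reads +1.4 kcal/mol and then +1.3 kcal/mol: a move of 0.1 kcal/mol.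

With 44 pairs of 32 reactions of this class counted, a single barrier moves by a median of 4.4 kcal/mol, the gap of a pair by a median of 0.5 kcal/mol, signs left aside; eight of ten gaps keep within 0.8 kcal/mol; the order that is called at B3LYP/def2-SVP, in 12 pairs, stands at B3LYP-D3(BJ)/def2-SVP in 10, is turned round in none and is too close to call in 2; this pair is among those counted.

Where a further pair of the class comes in, the gap at B3LYP/def2-SVP stands for the gap at B3LYP-D3(BJ)/def2-SVP, give or take 0.8 kcal/mol in eight cases of ten; the barriers themselves move at least twice as far: 4.4 kcal/mol in the median against 0.5 kcal/mol; what is counted is how the change of level carries through a pair, not the error of either level.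

This pair's gap moves by 0.1 kcal/mol, within the 0.8 kcal/mol that eight of ten keep; and the order stands: the lower barrier is the cyanomethyl member's at B3LYP/def2-SVP and at B3LYP-D3(BJ)/def2-SVP.

How often such an estimate holds was counted on some computed cases of the class; for further cases it may hold less often.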